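`COc1ccc([C:4]([S:1][CH2:3][CH:2]=[CH2:6])=[CH2:8])cc1`

Let's begin with what the drawing gives us. C4 carries the para-methoxyphenyl group, the sulfur S1 and the terminal methylene C8. S1 also holds the allyl chain, which runs from C3 through C2 to the terminal methylene C6. Here is the step as drawn: `COc1ccc([C:4]([S:1][CH2:3][CH:2]=[CH2:6])=[CH2:8])cc1>>COc1ccc([C:4](=[S:1])[CH2:8][CH2:6][CH:2]=[CH2:3])cc1`. As drawn, from left to right, this step is a Claisen-type [3,3]-sigmatropic rearrangement of an allyl vinyl or allyl aryl ether, sulfide or amine. Across the path C8-C6 forms and S1-C3 breaks, while C4-S1 rises to a double bond and C3-C2 rises to a double bond. C8-C4 drops to a single bond, and C2-C6 drops to a single bond. At the saddle point the reacting atoms form a ring of six atoms, in a boat.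

What would we expect from the structures alone? The forecaster pictured the two fragments stacked eclipsed in the boat, and it expected a barrier above that of a chair path. The forecaster reasoned that the para-methoxyphenyl group should ease the shift, since it would conjugate with the developing thiocarbonyl. The forecaster argued that the long, weak bond from sulfur to C3 would break more easily than its counterpart in the oxygen analogue. The forecaster concluded that these two effects should keep the barrier down.

The forecaster reasoned that a carbon-carbon single bond in place of a carbon-sulfur single bond should help the reaction energy. The forecaster thought that trading a carbon-carbon double bond for a weak carbon-sulfur double bond should cost energy, and that conjugation of the thiocarbonyl with the aryl ring should pay part of it back. The forecaster concluded that the step should release energy, though less than the oxygen analogue would.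

We agree on one convention here: unless something else is named, barriers are counted from the reactant at its lowest located minimum and given in electronic energy, in the gas phase, at ωB97M-V/def2-TZVP//B3LYP-D3(BJ)/def2-SVP. The saddle point stands at a barrier of 31.8 kcal/mol in electronic energy above the reactant at its lowest located minimum at ωB97M-V/def2-TZVP//B3LYP-D3(BJ)/def2-SVP in the gas phase. The blind forecast of 27.0 kcal/mol for the barrier in electronic energy above the reactant at its lowest located minimum at ωB97M-V/def2-TZVP//B3LYP-D3(BJ)/def2-SVP in the gas phase turned out 4.8 kcal/mol too low.

Where else can the count start? The minimum at the reactant end of the path is a starting point of its own, and from it the calculation gives a barrier of 29.5 kcal/mol in electronic energy above the minimum at the reactant end of the path at ωB97M-V/def2-TZVP//B3LYP-D3(BJ)/def2-SVP in the gas phase.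

Now we keep the geometries and vary the level. On the geometries optimised at B3LYP-D3(BJ)/def2-SVP, the saddle point's and those of the minima on both sides, the barrier in electronic energy above the reactant at its lowest located minimum in the gas phase comes to 23.7 kcal/mol at B3LYP-D3(BJ)/def2-SVP, 24.9 kcal/mol at B3LYP-D3(BJ)/def2-TZVP, 30.0 kcal/mol at M06-2X/def2-TZVP, 26.7 kcal/mol at PBE0-D3(BJ)/def2-TZVP and 31.8 kcal/mol at ωB97M-V/def2-TZVP. Let's set each of these against the level of the geometries. From B3LYP-D3(BJ)/def2-SVP to B3LYP-D3(BJ)/def2-TZVP//B3LYP-D3(BJ)/def2-SVP the barrier, counted from the reactant at its lowest located minimum, rises by 1.2 kcal/mol; both barriers are in electronic energy in the gas phase. Next, from B3LYP-D3(BJ)/def2-SVP to PBE0-D3(BJ)/def2-TZVP//B3LYP-D3(BJ)/def2-SVP the barrier, counted from the reactant at its lowest located minimum, rises by 3.0 kcal/mol; both barriers are in electronic energy in the gas phase. Then, from B3LYP-D3(BJ)/def2-SVP to M06-2X/def2-TZVP//B3LYP-D3(BJ)/def2-SVP the barrier, counted from the reactant at its lowest located minimum, rises by 6.3 kcal/mol; both barriers are in electronic energy in the gas phase.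

Where does the step lead? The step has a reaction energy that comes to -3.5 kcal/mol in electronic energy between the reactant and the product, each at its lowest located minimum at ωB97M-V/def2-TZVP//B3LYP-D3(BJ)/def2-SVP in the gas phase. The blind forecast of -7.0 kcal/mol for the reaction energy in electronic energy between the reactant and the product, each at its lowest located minimum at ωB97M-V/def2-TZVP//B3LYP-D3(BJ)/def2-SVP in the gas phase turned out 3.5 kcal/mol too low. The path has a reaction energy that comes to -5.1 kcal/mol in electronic energy between the minima at the two ends of the path at ωB97M-V/def2-TZVP//B3LYP-D3(BJ)/def2-SVP in the gas phase. We also have a reaction energy that comes to -8.4 kcal/mol in electronic energy between the minima at the two ends of the path at B3LYP-D3(BJ)/def2-SVP in the gas phase.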